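`C/[N+:6]([O-:3])=[CH:2]/C1CC1.N#C[C:8]#[C:7]C#N>>C[N:6]1[O:3][C:7](C#N)=[C:8](C#N)[C@H:2]1C1CC1`

`C/[CH:2]=[N+:6](/C)[O-:3].N#C[C:8]#[C:7]C#N>>C[C@H:2]1[N:6](C)[O:3][C:7](C#N)=[C:8]1C#N`

The two reactions drawn here belong to one class: read from left to right, each is a 1,3-dipolar cycloaddition of a nitrone to an alkyne.

In the cyclopropyl member and the methyl member alike, the alkyne is the same molecule: C7 and C8 are joined by a triple bond, and each carries one cyano group. The nitrones also share one frame. N6 bears a methyl group and a formal positive charge; it is bonded to O3, which bears a formal negative charge, and joined by a double bond to C2, which bears one hydrogen. In both reactions two bonds form, C2-C8 and O3-C7, and no bond breaks as drawn. C2-N6 drops to a single bond, C8-C7 drops to a double bond, and the formal charges on N6 and O3 are absent from the drawn products. The one group that is changed stands on C2: a cyclopropyl group, a ring of three carbons attached through one of them, in the cyclopropyl member, and a methyl group in the methyl member. C2 gains a bond, and the changed group sits directly on it. Each product is a neutral five-membered ring of C2, N6, O3, C7 and C8, with a cyano group on C7 and on C8 and with C2 as a stereocentre.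

The kind of energy and the medium stay the same throughout: electronic energy, in the gas phase; both levels are asked on one set of geometries, optimised at B3LYP-D3(BJ)/def2-SVP; the two barriers have one kind of zero: the separated molecules; no lower barrier is named where the two lie within 1.0 kcal/mol.

At M06-2X/def2-TZVP the calculation gives 3.6 kcal/mol for the cyclopropyl member and 5.6 kcal/mol for the methyl member: the cyclopropyl member has the lower one, by 2.0 kcal/mol.

For the cyclopropyl member the barrier at ωB97M-V/def2-TZVP is 2.0 kcal/mol, for the methyl member it is 4.3 kcal/mol: the cyclopropyl member has the lower one, by 2.3 kcal/mol.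

Between M06-2X/def2-TZVP and ωB97M-V/def2-TZVP the two barriers move by -1.6 kcal/mol (the cyclopropyl member) and -1.3 kcal/mol (the methyl member); the gap between the two, counted as the methyl member's barrier less the cyclopropyl member's, changes from +2.0 kcal/mol to +2.3 kcal/mol, by 0.3 kcal/mol.

Over 292 counted pairs, made of 296 reactions of this class, the median size of a barrier's move is 1.2 kcal/mol, that of a gap's move 0.2 kcal/mol; 0.3 kcal/mol or less holds for eight of ten gaps; counted over the 196 pairs whose gap is called at M06-2X/def2-TZVP: the same order at ωB97M-V/def2-TZVP in 182, the other order in none, too close to call in 14; the count holds this pair too.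

When a further pair of the class is taken up, the gap at ωB97M-V/def2-TZVP is usually found within 0.3 kcal/mol of the gap at M06-2X/def2-TZVP; a single barrier is another matter: its median move, 1.2 kcal/mol, is at least twice the gap's, 0.2 kcal/mol; the 0.3 kcal/mol comes from the spread of the gaps' moves and holds nothing of the error of either level.

For this pair the gap's move is 0.3 kcal/mol: within the 0.3 kcal/mol of eight in ten; the pair's order holds: the cyclopropyl member has the lower barrier at M06-2X/def2-TZVP and at ωB97M-V/def2-TZVP.

How often such an estimate holds was counted on some computed cases of the class; for further cases it may hold less often.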